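What could the forecaster see? The structures, the two bonds that break, the level, the medium, and the question asked. What could it not see? Any number from the calculation. I start where it started, with the drawing.

The step is `CC(C)[C@@]1(C)C[C@H:1]2[CH:4]=[CH:5][C@@H:6]1[N:9]=[N:2]2>>CC(C)[C@@]1(C)C[CH:1]=[CH:4][CH:5]=[CH:6]1.[N:2]#[N:9]`.

As drawn, from left to right, this step is a retro-Diels-Alder loss of dinitrogen from the bicyclic adduct of an azine and an alkene.

I read the bicycle atom by atom. The carbocycle has six members. C1 carries N2. C6 carries N9. N2 and N9 are joined by a double bond, and that azo unit bridges the ring. C4 and C5 form the other bridge, also with a double bond. C6 sits next to the quaternary carbon with its methyl and isopropyl groups. C1 sits next to the methylene.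

Now the bond changes, as drawn. C1-N2 breaks. N9-C6 breaks. The two nitrogens leave as a molecule with a triple bond. C1-C4 rises to a double bond. C6-C5 rises to a double bond. C5-C4 drops to a single bond. The ring that remains is a conjugated diene.

Next, the forecaster's line of thought. The forecaster reasoned that a conjugated diene and a very stable small molecule would form, and it expected a strongly exergonic step. The forecaster concluded that the transition state should come early. The forecaster judged that the substituents would do little electronically. It expected the quaternary neighbour of C6 to make N9-C6 stretch a little further than C1-N2. It guessed a length for each of the two bonds, and it expected N9-C6 to be the longer one. The forecaster guessed a figure for the barrier as well.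

Now I turn to the calculation, and I take the geometry to begin with. The saddle point is a true one, with a single imaginary frequency of 500i cm-1. In the bicycle I find C1-N2 measuring 1.52 Å at the reactant end of the path and N9-C6 measuring 1.52 Å.

I move to the saddle point and take one bond at a time. The optimised structure has C1-N2 measuring 1.83 Å at the transition state. The forecast of 2.05 Å for C1-N2 is 0.22 Å longer than the calculated value.

On the other side of the bridge I find N9-C6 measuring 1.82 Å. The forecast of 2.12 Å for N9-C6 is 0.30 Å longer than the calculated value.

I set the two side by side. C1-N2 at the transition state, 1.83 Å, and N9-C6, 1.82 Å, are about the same.

How far have the bonds come? I need bond orders for that. By bond order is meant the Wiberg bond order in the IAO basis, by charge the IAO charge, at B3LYP-D3(BJ)/def2-SVP. The breaking pair shows a bond order of 0.58 for C1-N2 at the transition state and a bond order of 0.59 for N9-C6. The carbon skeleton shows a bond order of 1.26 for C1-C4, a bond order of 1.25 for C6-C5 and a bond order of 1.58 for C5-C4. The departing nitrogen pair has a bond order of 2.32 for N2-N9.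

I check the charges on one bridge end. N2 carries -0.11 e on N2 at the reactant end of the path and -0.08 e on N2 at the transition state. At the carbon end, C1 carries -0.05 e on C1 at the reactant end of the path and -0.07 e on C1 at the transition state.

Now the progress of each bond. C1-N2 stands at 38% of its change in bond order, and N9-C6 stands at 37% of its change in bond order. The two breaking bonds have made 37% of their change in bond order on average. The blind forecast that the transition state would be early holds: the saddle point is early.

What about the timing of the pair? Along the path C1-N2 and N9-C6 change together. The saddle point has a synchronicity of 0.99 at the transition state.

That leaves the energies. Energies are given in free energy (low modes after Grimme, 1 M) at ωB97M-V/def2-TZVP//B3LYP-D3(BJ)/def2-SVP in the gas phase and a barrier is counted from the minimum at the reactant end of the path, unless something else is named. The whole step comes with a reaction energy of -46.3 kcal/mol at ωB97M-V/def2-TZVP//B3LYP-D3(BJ)/def2-SVP in the gas phase, in free energy (low modes after Grimme, 1 M), between the minima at the two ends of the path.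

How high is the climb? The calculation gives a barrier of 8.4 kcal/mol at ωB97M-V/def2-TZVP//B3LYP-D3(BJ)/def2-SVP in the gas phase, in free energy (low modes after Grimme, 1 M), above the minimum at the reactant end of the path. The blind forecast of 22.0 kcal/mol for the barrier in free energy (low modes after Grimme, 1 M) above the minimum at the reactant end of the path at ωB97M-V/def2-TZVP//B3LYP-D3(BJ)/def2-SVP in the gas phase lies 13.6 kcal/mol over the calculated value.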